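`C/[N:8]=[N+:9](\C)[N-:2]C(=O)C(F)(F)F.N#CC[CH:3]=[CH2:6]>>C[N:8]1[N:9](C)[N:2](C(=O)C(F)(F)F)[C@@H:3](CC#N)[CH2:6]1`

`C/[N:8]=[N+:9](\C)[N-:2]C(=O)C(F)(F)F.COC[CH:3]=[CH2:6]>>COC[C@H:3]1[N:2](C(=O)C(F)(F)F)[N:9](C)[N:8](C)[CH2:6]1`

Taken from left to right as drawn, each of the two reactions is a 1,3-dipolar cycloaddition of an azimine to an alkene.

The cyanomethyl member and the methoxymethyl member share the same azimine and the same reacting alkene unit, and the labels N8, N9, N2, C3 and C6 mark the same positions in both. In the azimine, three nitrogens stand in an open chain. N8 carries a methyl group and is double-bonded to N9; N9 carries a methyl group and a formal positive charge; N2 carries a formal negative charge and a trifluoroacetyl group. The other molecule on the left-hand side is a terminal alkene, with C3 double-bonded to the methylene carbon C6. The right-hand side of each reaction is a single molecule, a saturated ring of five atoms in the sequence N8, N9, N2, C3, C6, with no formal charges. Two bonds form: N8-C6 at the methylene end of the alkene and N2-C3 at its substituted end. N8-N9 drops to a single bond, and C6-C3 drops to a single bond. The one group that is changed stands on C3, an atom whose bonds change, on both sides of each reaction: cyanomethyl in the cyanomethyl member, methoxymethyl in the methoxymethyl member. Its methylene carbon is bonded directly to C3, and the cyano or methoxy group lies one atom further off.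

Gas phase and electronic energy are common to the four reaction energies; lower means further towards the negative; at 1.0 kcal/mol or less apart, two reaction energies are too close to call; the structures of reactants and products were optimised once, at B3LYP-D3(BJ)/def2-SVP, and both levels use them; one definition serves both members: right-hand side less left-hand side, taken between the separate, relaxed molecules of the two sides.

At B3LYP-D3(BJ)/def2-SVP the cyanomethyl member shows a reaction energy of -47.3 kcal/mol, the methoxymethyl member one of -51.5 kcal/mol, so that the methoxymethyl member lies 4.2 kcal/mol lower.

The cyanomethyl member's reaction energy at ωB97M-V/def2-TZVP amounts to -47.1 kcal/mol, the methoxymethyl member's to -51.9 kcal/mol; the methoxymethyl member's reaction energy is the lower of the two, by 4.8 kcal/mol.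

The methoxymethyl member's reaction energy less the cyanomethyl member's equals the energy of an exchange on paper, in which the methoxymethyl member's reaction runs forwards and the cyanomethyl member's backwards.

As the level changes, the cyanomethyl member's reaction energy shifts by +0.2 kcal/mol, the methoxymethyl member's by -0.4 kcal/mol: the difference goes from -4.2 kcal/mol to -4.8 kcal/mol, a change of 0.6 kcal/mol.

In this class, where 300 pairs of 222 reactions are counted, a reaction energy shifts by 1.4 kcal/mol in the median, a difference by 0.8 kcal/mol (sizes only); eight in ten differences change by 1.4 kcal/mol at most; 235 pairs can be ranked at B3LYP-D3(BJ)/def2-SVP, and at ωB97M-V/def2-TZVP the ranking is unchanged in 214, reversed in none and lost, as too close, in 21; this pair is one of the pairs counted for the class.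

For one more pair from the class, no correction is applied: the difference at B3LYP-D3(BJ)/def2-SVP is taken over at ωB97M-V/def2-TZVP, and eight times out of ten that misses by 1.4 kcal/mol or less; the lower member stays the lower in 214 of 235 pairs that can be ranked; one reaction energy alone shifts by 1.4 kcal/mol in the median, more than the 0.8 kcal/mol of a difference but short of double; agreement between the two settings is counted; the accuracy of either level is a separate matter.

This pair's own difference changes by 0.6 kcal/mol between the two settings, within the rule's 1.4 kcal/mol; the ranking is the same both times: the methoxymethyl member lies lower at B3LYP-D3(BJ)/def2-SVP and at ωB97M-V/def2-TZVP.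

How often such an estimate holds was counted on some computed cases of the class; for further cases it may hold less often.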